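`C=C[C:6]#[N+:3][O-:9].O=C1CC[CH:4]=[C:7]1Br`

Which bonds have to change before anything can be said about a height? Two bonds form: C6-C4 is a new bond, and O9-C7 is a new bond as well. The partners are `C=C[C:6]#[N+:3][O-:9]` and `O=C1CC[CH:4]=[C:7]1Br`, and the product is `C=C[C:6]1=[N:3][O:9][C@:7]2(Br)C(=O)CC[C@H:4]12`. In the drawn structures C6-N3 drops to a double bond and C4-C7 drops to a single bond. At the saddle point the reacting atoms C6, N3, O9, C7 and C4 form a ring of five atoms. C7 carries the bromine and stands next to the carbonyl carbon; C6 carries the vinyl group.

How high is the saddle point, then? That question is incomplete until the kind of energy, the zero and the method are fixed. A convention comes before any value: unless something else is named, an energy here is an electronic energy at ωB97M-V/def2-TZVP on geometries from B3LYP-D3(BJ)/def2-SVP in the gas phase, and a barrier is counted from the separated molecules.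

With that settled, the calculation finds a barrier of 14.1 kcal/mol in electronic energy above the separated molecules at ωB97M-V/def2-TZVP//B3LYP-D3(BJ)/def2-SVP in the gas phase.

From where else can the count for two molecules begin? The same saddle point then stands at a barrier of 22.8 kcal/mol in electronic energy above the complex of the two partners at ωB97M-V/def2-TZVP//B3LYP-D3(BJ)/def2-SVP in the gas phase.

How far apart do the two zeros lie at the method that gave the geometries? Here counted from the complex of the two partners the barrier in electronic energy at B3LYP-D3(BJ)/def2-SVP in the gas phase is 10.9 kcal/mol higher than counted from the separated molecules. Keep basis-set superposition in mind: with a double-zeta basis, partners that sit close use each other's basis functions, so the complex and the saddle point both come out a few kcal/mol too low relative to the separated molecules.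

What does the value become when the geometries are kept and only the method is exchanged? Side by side, keeping the structures of the saddle point and of the minima on both sides as B3LYP-D3(BJ)/def2-SVP gave them, the barrier in electronic energy above the separated molecules in the gas phase is 8.3 kcal/mol at B3LYP-D3(BJ)/def2-SVP, 7.3 kcal/mol at B3LYP-D3(BJ)/6-31G(d), 12.7 kcal/mol at ωB97X-D/def2-SVP, 16.1 kcal/mol at ωB97X-D/def2-TZVP and 14.1 kcal/mol at ωB97M-V/def2-TZVP.

What is each of these against the geometry's own method? With the other double-zeta basis, going from B3LYP-D3(BJ)/def2-SVP to B3LYP-D3(BJ)/6-31G(d)//B3LYP-D3(BJ)/def2-SVP, in electronic energy in the gas phase, moves the barrier, counted from the separated molecules, by 1.0 kcal/mol, which counts as about the same. With the other functional, going from B3LYP-D3(BJ)/def2-SVP to ωB97X-D/def2-SVP//B3LYP-D3(BJ)/def2-SVP, in electronic energy in the gas phase, raises the barrier, counted from the separated molecules, by 4.4 kcal/mol. With functional and basis both exchanged, going from B3LYP-D3(BJ)/def2-SVP to ωB97X-D/def2-TZVP//B3LYP-D3(BJ)/def2-SVP, in electronic energy in the gas phase, raises the barrier, counted from the separated molecules, by 7.8 kcal/mol.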